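Notes to self on one step: `C[C@@H:8](c1c(F)c(F)c(F)c(F)c1F)[OH:4].COC[CH:5]=[O:2]>>C[C:8](c1c(F)c(F)c(F)c(F)c1F)=[O:4].COC[CH2:5][OH:2]`.

On first sight of these structures, the forecaster reasoned that one alcohol and one carbonyl would be exchanged for another alcohol and another carbonyl. It reasoned that the net change should be small.

As drawn, from left to right, this step is an uncatalysed transfer of two hydrogens from an alcohol to a carbonyl group.

Partner A is `C[C@H:8]([OH:4])c1c(F)c(F)c(F)c(F)c1F`, which bears O4, H4, C8 and H8, and partner B is `COC[CH:5]=[O:2]`, which bears O2 and C5. C8 carries a methyl group, the pentafluorophenyl ring, the hydroxyl oxygen O4 and H8. C5 is the aldehyde carbon, and it is joined to the methoxymethyl group. As drawn, H8-C8 and O4-H4 break, while H8-C5 and H4-O2 form. C8-O4 rises to a double bond and C5-O2 drops to a single bond.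

The forecaster reasoned that the pentafluorophenyl ring would make H8 less hydridic and push the barrier up. The methoxymethyl group was thought to make C5 somewhat more electrophilic. The forecaster judged this kind of cyclic transfer costly with no metal, acid or solvent to assist. H8 should be roughly shared between C8 and C5, with H8-C8 stretched. The forecaster expected the proton transfer to be a little less advanced at the saddle point, with O4-H4 stretched but still fairly short. It concluded that the small bias and the shared hydrogens should give a central transition state.

Now the calculation. Here the level is ωB97M-V/def2-TZVP//B3LYP-D3(BJ)/def2-SVP in the gas phase, energies are told in free energy (harmonic, 1 M) and a barrier is measured from the separated molecules, save where something else is named.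

Overall the step has a reaction energy that comes to -3.7 kcal/mol in free energy (harmonic, 1 M) between the separate, relaxed molecules of the two sides at ωB97M-V/def2-TZVP//B3LYP-D3(BJ)/def2-SVP in the gas phase.

On to the climb. The step shows a barrier that comes to 17.3 kcal/mol in electronic energy above the separated molecules at B3LYP-D3(BJ)/def2-SVP in the gas phase.

Next comes a barrier that comes to 36.1 kcal/mol in free energy (harmonic, 1 M) above the separated molecules at ωB97M-V/def2-TZVP//B3LYP-D3(BJ)/def2-SVP in the gas phase. The blind forecast of 37.0 kcal/mol for the barrier in free energy (harmonic, 1 M) above the separated molecules at ωB97M-V/def2-TZVP//B3LYP-D3(BJ)/def2-SVP in the gas phase lies 0.9 kcal/mol over the calculated value and counts as a hit.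

What does bending the partners into shape cost? The electronic distortion energy of partner B at B3LYP-D3(BJ)/def2-SVP in the gas phase, 16.2 kcal/mol, is smaller than that of partner A, 46.5 kcal/mol.

Against that stands an electronic interaction energy of -45.5 kcal/mol between the two distorted partners at the transition state at B3LYP-D3(BJ)/def2-SVP in the gas phase.

Orbitals next: the gap from the HOMO of partner A to the LUMO of partner B at B3LYP-D3(BJ)/def2-SVP, 6.2 eV, is larger than the gap from the HOMO of partner B to the LUMO of partner A at B3LYP-D3(BJ)/def2-SVP, 5.8 eV.

Now the geometry, starting at C8. The path begins with an H8-C8 distance of 1.10 Å at the reactant end of the path.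

The optimised saddle point has an H8-C8 distance of 1.36 Å at the transition state. The forecast of 1.35 Å for H8-C8 is 0.01 Å shorter than the calculated value and counts as a hit.

Over at O4, the path begins with an O4-H4 distance of 0.97 Å at the reactant end of the path.

The saddle point has an O4-H4 distance of 1.16 Å at the transition state. The forecast of 1.15 Å for O4-H4 is 0.01 Å shorter than the calculated value and counts as a hit.

On the receiving side, the saddle point has an H8-C5 distance of 1.33 Å and an H4-O2 distance of 1.23 Å.

How far have the bonds come? By bond order is meant the Wiberg bond order in the IAO basis, by charge the IAO charge, at B3LYP-D3(BJ)/def2-SVP.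

The bond order of H8-C8 at the transition state, 0.44, and that of O4-H4, 0.47, are about the same. The bond order of H4-O2 at the transition state, 0.40, is smaller than that of H8-C5, 0.47.

Following each hydrogen across: at the transition state, H8-C8 and H8-C5 are about equally far along, and H4-O2 and O4-H4 are about equally far along at the transition state.

On average the four forming and breaking bonds stand at 47% of their change in bond order at the transition state, with a synchronicity of 0.95 at the transition state.

As for charge, partner A has given up 0.21 e of charge at the transition state, and partner B has taken up 0.21 e of charge at the transition state.

The path has a single stage, and along the path H8-C8 and O4-H4 change together.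

Last question, the look of the saddle point. The blind forecast that the transition state would be central holds: this is a central transition state.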